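In `[CH:1]#[N+:3][CH2-:7].CC(=O)c1ccc([C:6]#[C:5]C)cc1>>CC(=O)c1ccc([C:6]2=[C:5](C)[CH:1]=[N:3][CH2:7]2)cc1`, the groups on and next to the reacting atoms can be read straight off the structures. One partner, `[CH:1]#[N+:3][CH2-:7]`, is a chain of three heavy atoms. C1 carries one hydrogen and is triply bonded to N3, which bears the formal positive charge. C7, at the other end of the chain, is a methylene end with the formal negative charge. C1 and C7 carry hydrogens alone. The other partner, `C[C:5]#[C:6]c1ccc(C(C)=O)cc1`, holds a triple bond between C5 and C6. C5 carries a methyl group. C6 carries a benzene ring, and that ring has an acetyl group at the para position.

As drawn, from left to right, this step is a 1,3-dipolar cycloaddition of a nitrile ylide to an alkyne.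

Two bonds form as drawn, C1-C5 and C7-C6. C1, with its one hydrogen, meets the carbon that bears the methyl group, and the methylene carbon C7 meets the carbon that bears the benzene ring. The drawn product holds a five-membered ring with one nitrogen atom in it. In that ring, C5 and C6 are joined by a double bond, C1 is doubly bonded to N3, and C7 is a methylene group between N3 and C6.

Unless something else is named, an energy here is an electronic energy at B3LYP-D3(BJ)/def2-SVP in the gas phase, and a barrier is counted from the complex of the two partners. By bond order is meant the Wiberg bond order in the IAO basis.

The atoms to look at on the path are the pairs C1 with C5 and C7 with C6. 25% into the stretch of the path in which the bonds change, the electronic energy at B3LYP-D3(BJ)/def2-SVP in the gas phase stands at 11.9 kcal/mol above the complex of the two partners; C1-C5 is 2.32 Å long (bond order 0.25), C7-C6 is 2.59 Å long (0.16).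

Where does the transition state lie? The transition state comes at 26% of the stretch of the path in which the bonds change. Judged by how far the bond changes have come at the transition state, 20% on average (under 40% early, over 60% late), the transition state is early; the per cent of the stretch says where it lies on the way, which is another measure.

How high is the barrier on this path? The calculation gives a barrier of 11.9 kcal/mol in electronic energy above the complex of the two partners at B3LYP-D3(BJ)/def2-SVP in the gas phase. Beside it stands a barrier of 13.7 kcal/mol in electronic energy above the complex of the two partners at ωB97M-V/def2-TZVP//B3LYP-D3(BJ)/def2-SVP in the gas phase.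

What lengths and bond orders do C1-C5 and C7-C6 reach further along the stretch in which they change? 99% into the stretch of the path in which the bonds change, the electronic energy at B3LYP-D3(BJ)/def2-SVP in the gas phase stands at 65.9 kcal/mol below the complex of the two partners; C1-C5 is 1.51 Å long (bond order 1.06), C7-C6 is 1.64 Å long (0.94).

At 99% of that stretch the path is not yet at its end: the energy there lies 18.6 kcal/mol above the minimum at the product end of the path. The computed step has a reaction energy of -84.5 kcal/mol in electronic energy between the minima at the two ends of the path at B3LYP-D3(BJ)/def2-SVP in the gas phase.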